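`C[C:8]1=[CH:7][CH:9]=[CH:6]C1.N#C/[CH:5]=[CH:4]/C#N`

At the saddle point the reacting atoms C8, C7, C9, C6, C4 and C5 form a ring of six atoms, and every bond that changes lies in it. The diene `C[C:8]1=[CH:7][CH:9]=[CH:6]C1` supplies C8, C7, C9 and C6; its methyl group stands on C8, and a methylene group links C8 and C6 on the far side of its five-membered ring. The alkene `N#C/[CH:5]=[CH:4]/C#N` supplies C5 and C4, each of which bears one cyano group and one hydrogen, with the two cyano groups on opposite sides of the double bond. In the step `C[C:8]1=[CH:7][CH:9]=[CH:6]C1.N#C/[CH:5]=[CH:4]/C#N>>C[C@@:8]12C[C@@H:6]([CH:9]=[CH:7]1)[C@@H:4](C#N)[C@@H:5]2C#N` two bonds form: C8-C5 is a new bond and C6-C4 is a new bond. Within the diene, C8-C7 drops to a single bond and C9-C6 drops to a single bond, while C7-C9 rises to a double bond. In the alkene, C5-C4 drops to a single bond. The product `C[C@:8]12[CH:7]=[CH:9][C@H:6](C1)[C@@H:4](C#N)[C@@H:5]2C#N` is bicyclic, the methylene group now bridging C8 and C6, and the cyano groups remain on C4 and C5.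

The saddle point and the minima on both sides were optimised at B3LYP-D3(BJ)/def2-SVP, and every other level is applied as single points on those geometries. How high is the barrier at the level of the optimisation, what does each of the other levels give for it, and what for the reaction energy? A convention comes in at this point: unless something else is named, an energy here is an electronic energy at B3LYP-D3(BJ)/def2-SVP in the gas phase, and a barrier is counted from the separated molecules. At the geometry's own level the calculation finds a barrier in electronic energy above the separated molecules at B3LYP-D3(BJ)/def2-SVP in the gas phase that comes to 3.6 kcal/mol. The step as a whole has a reaction energy of -28.2 kcal/mol in electronic energy between the separate, relaxed molecules of the two sides at B3LYP-D3(BJ)/def2-SVP in the gas phase.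

The levels that share the name of this functional come next. One of them returns a barrier in electronic energy above the separated molecules at B3LYP/6-31G(d)//B3LYP-D3(BJ)/def2-SVP in the gas phase that comes to 14.2 kcal/mol. As for the shift, in electronic energy in the gas phase, the change from B3LYP-D3(BJ)/def2-SVP to B3LYP/6-31G(d)//B3LYP-D3(BJ)/def2-SVP raises the barrier, counted from the separated molecules, by 10.6 kcal/mol. The two sides are then separated by a reaction energy of -18.5 kcal/mol in electronic energy between the separate, relaxed molecules of the two sides at B3LYP/6-31G(d)//B3LYP-D3(BJ)/def2-SVP in the gas phase. The second of these levels yields a barrier in electronic energy above the separated molecules at B3LYP-D3(BJ)/def2-TZVP//B3LYP-D3(BJ)/def2-SVP in the gas phase that comes to 7.0 kcal/mol. Set against the starting value, in electronic energy in the gas phase, the change from B3LYP-D3(BJ)/def2-SVP to B3LYP-D3(BJ)/def2-TZVP//B3LYP-D3(BJ)/def2-SVP raises the barrier, counted from the separated molecules, by 3.4 kcal/mol. Its companion is a reaction energy of -22.6 kcal/mol in electronic energy between the separate, relaxed molecules of the two sides at B3LYP-D3(BJ)/def2-TZVP//B3LYP-D3(BJ)/def2-SVP in the gas phase.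

Three levels with other functionals remain. The computed result for one is a barrier in electronic energy above the separated molecules at M06-2X/6-31G(d)//B3LYP-D3(BJ)/def2-SVP in the gas phase that comes to 4.9 kcal/mol, and in electronic energy in the gas phase, the change from B3LYP-D3(BJ)/def2-SVP to M06-2X/6-31G(d)//B3LYP-D3(BJ)/def2-SVP raises the barrier, counted from the separated molecules, by 1.2 kcal/mol. It comes with a reaction energy of -35.6 kcal/mol in electronic energy between the separate, relaxed molecules of the two sides at M06-2X/6-31G(d)//B3LYP-D3(BJ)/def2-SVP in the gas phase. The following level has a barrier in electronic energy above the separated molecules at PBE0-D3(BJ)/def2-TZVP//B3LYP-D3(BJ)/def2-SVP in the gas phase that comes to 3.1 kcal/mol. Here, in electronic energy in the gas phase, the change from B3LYP-D3(BJ)/def2-SVP to PBE0-D3(BJ)/def2-TZVP//B3LYP-D3(BJ)/def2-SVP moves the barrier, counted from the separated molecules, by 0.5 kcal/mol, which counts as about the same. Between the two sides lies a reaction energy of -34.1 kcal/mol in electronic energy between the separate, relaxed molecules of the two sides at PBE0-D3(BJ)/def2-TZVP//B3LYP-D3(BJ)/def2-SVP in the gas phase. The remaining level supplies a barrier in electronic energy above the separated molecules at ωB97M-V/def2-TZVP//B3LYP-D3(BJ)/def2-SVP in the gas phase that comes to 8.3 kcal/mol. It also supplies a reaction energy of -34.0 kcal/mol in electronic energy between the separate, relaxed molecules of the two sides at ωB97M-V/def2-TZVP//B3LYP-D3(BJ)/def2-SVP in the gas phase. For the barrier, in electronic energy in the gas phase, the change from B3LYP-D3(BJ)/def2-SVP to ωB97M-V/def2-TZVP//B3LYP-D3(BJ)/def2-SVP raises the barrier, counted from the separated molecules, by 4.7 kcal/mol.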